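On seeing the structures, the forecaster thought of a four-centre rearrangement that splits one molecule into two. Let us put the reactant on the board, `[H]/N=[C:6](/[N:3](N)[CH:5]=C)[NH:7]C`, and beside it the products, `C=[CH:5][NH:7]C` and `N=[C:6]=[N:3]N`. We read the changes off the drawing. C5 is the vinyl carbon bound to N3. N7 bears the methyl group and is bound to C6. N7-C5 forms, N3-C5 breaks, and N7-C6 breaks. The four reacting atoms N3, C5, N7 and C6 make a ring of four at the saddle point.

Now the reasoning toward the guesses. The forecaster reasoned that a shift over a four-membered ring should be costly. It reasoned that C5 would be held weakly by two nitrogens at once with poor overlap. It thought that the conjugation of the reactant would be given up while the cumulated product unit was still unformed. The forecaster judged that the amino neighbour of N3 and the methyl group on N7 would help, but it thought that neither would remove the cost of the four-centre arrangement. From this it guessed a barrier of the size it held typical for such shifts. The forecaster assumed that the two sides would stand near each other in energy, so it expected a balanced, central transition state. Both breaking bonds should be clearly stretched in the forecaster's view. It expected N3-C5 to be the more stretched of the two because it pictured C5 as the atom in transit.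

We turn to the geometry at the saddle point, where the calculation gives lengths of 1.65 Å for N7-C5 and 1.79 Å for N3-C5 and 1.51 Å for N7-C6 at the transition state. For what follows on the bonds, by bond order is meant the Wiberg bond order in the IAO basis, by charge the IAO charge, at B3LYP-D3(BJ)/def2-SVP on the data set's geometries. On how far each bond has come: N7-C5 has made 59% of its change in bond order at the transition state, and N3-C5 has made 52% of its change in bond order. For the third bond, N7-C6 has made 19% of its change in bond order. The calculation also gives an N3-C6 bond order of 1.31. As a summary of the three, on average the three forming and breaking bonds stand at 43% of their change in bond order, and the calculation gives a synchronicity of 0.72 at the transition state.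

Next we need energies, and for these the level is B3LYP-D3/TZVP in the gas phase and the energies are given in electronic energy, unless something else is named; a barrier is counted from the reactant as the data set optimised it on its own. The energies are the RGD1 data set's own, at B3LYP-D3/TZVP; the set assigned the saddle point to this reaction with a trained classifier and reports no path followed from it at a DFT level; bond orders and charges are ours, at B3LYP-D3(BJ)/def2-SVP on the data set's geometries. For the climb the calculation gives a barrier of 73.1 kcal/mol in electronic energy at B3LYP-D3/TZVP in the gas phase (above the reactant as the data set optimised it on its own). Between the two sides it gives a reaction energy of 30.0 kcal/mol in electronic energy at B3LYP-D3/TZVP in the gas phase (between the molecules of the two sides, each as the data set optimised it on its own). At this level the separate products lie further above the reactant than the forecaster had assumed. For the back reaction that leaves a 43.1 kcal/mol reverse barrier in electronic energy at B3LYP-D3/TZVP in the gas phase (above the separate products, each as the data set optimised it on its own).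

Now we go through the guesses one at a time. On the height: the blind forecast of 45.0 kcal/mol for the barrier in electronic energy at B3LYP-D3/TZVP in the gas phase (above the reactant as the data set optimised it on its own) came out 28.1 kcal/mol too low. On the bond that holds the vinyl carbon in the reactant: the blind forecast of 1.95 Å for N3-C5 at the transition state came out 0.16 Å too long. On the bond between the methylamino nitrogen and the middle carbon: the forecast of 1.85 Å for N7-C6 came out 0.34 Å too long. On the look of the saddle point: the blind forecast that the transition state would be central holds: the transition state is central.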